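The forecaster could see the structures and the bonds that change, and it could see no number of the calculation. We write the same drawing on the board, `C[N+:3](=[CH2:9])[N-:2]C(=O)C(F)(F)F.CO[C:5](C)=[CH2:7]>>CO[C@:5]1(C)[CH2:9][N:3](C)[N:2](C(=O)C(F)(F)F)[CH2:7]1`, and read it from left to right. The step drawn here, read from left to right, is a 1,3-dipolar cycloaddition of an azomethine imine to an alkene. Partner A is `[CH2:9]=[N+:3](C)[N-:2]C(=O)C(F)(F)F`, which bears N2, N3 and C9, and partner B is `[CH2:7]=[C:5](C)OC`, which bears C5 and C7.

Let us walk along the drawing. C9 is a methylene end joined by a double bond to N3, and N3 carries a methyl group and the formal positive charge. N2 is bonded to N3 and carries the formal negative charge and the trifluoroacetyl group. In the other molecule, C5 carries a methoxy group and a methyl group, and C7 is the methylene end of the double bond. Two new bonds have to appear: C9-C5 forms and N2-C7 forms. C9-N3 drops to a single bond, and C5-C7 drops to a single bond. The drawn product holds a five-membered ring with two adjacent nitrogens.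

The forecaster reasoned that the trifluoroacetyl group would pull electron density out of the dipole and leave C9 strongly electrophilic. It reasoned that the methoxy group should push electron density into the alkene and make that partner a good donor. The forecaster concluded that the two partners should be well matched and that this match should keep the barrier down. The same match was thought to govern the lengths at the transition state. The forecaster expected C9-C5 to be the shorter forming bond because C5 should carry positive charge with help from the methoxy oxygen, but this reason was mistaken, since that charge builds up when an electrophile bonds to the nucleophilic end of the enol ether, which is C7 and not C5. It expected N2-C7 to be noticeably longer because the acyl group should deactivate N2. The forecaster reasoned that both forming bonds would still be long relative to their final single-bond lengths, and it judged the transition state to be central.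

Now we turn to the calculation and its saddle point. The calculation finds a single imaginary frequency of 398i cm-1, and the path runs in one stage. We follow the two contacts in that motion. C9-C5 makes up 70% of the stretching of the two forming bonds in the imaginary mode, and N2-C7 makes up 30% of the stretching of the two forming bonds in the imaginary mode.

Next we take a ruler to the carbon-carbon contact. The optimised structure has C9-C5 measuring 2.14 Å at the transition state. The forecast of 2.22 Å for C9-C5 came out 0.08 Å too long, which counts as a hit. Moving over to the contact at nitrogen, the same structure has N2-C7 measuring 2.20 Å. The forecast of 2.50 Å for N2-C7 came out 0.30 Å too long. For scale, we write beside them C9-C5 measuring 1.54 Å at the product end of the path and N2-C7 measuring 1.46 Å.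

How far have these bonds come? We need a measure for that, and here it is fixed: charges are IAO charges and bond orders are Wiberg bond orders in the IAO basis, at B3LYP-D3(BJ)/def2-SVP. The saddle point carries C9-C5 with a bond order of 0.40 at the transition state and N2-C7 with a bond order of 0.32. The two bonds drawn double in the partners show up as C9-N3 with a bond order of 1.34 and C5-C7 with a bond order of 1.42. C9-C5 has covered 42% of the way to its product bond order, and N2-C7 has covered 33% of the way to its product bond order. On average the two forming bonds stand at 37% of their change in bond order. The blind forecast that the transition state would be central does not hold: the transition state is early.

Now the energies. Unless something else is named, an energy here is an enthalpy at ωB97M-V/def2-TZVP on geometries from B3LYP-D3(BJ)/def2-SVP in the gas phase, and a barrier is counted from the complex of the two partners. We take the two partners apart at the saddle point and price the distortion of each one. The 20.0 kcal/mol of electronic energy to distort partner A, the 12.1 kcal/mol of electronic energy to distort partner B and the electronic interaction energy of -19.1 kcal/mol between them add up to the barrier of 13.0 kcal/mol in electronic energy above the separated molecules at B3LYP-D3(BJ)/def2-SVP in the gas phase. The electronic distortion energy of partner B at B3LYP-D3(BJ)/def2-SVP in the gas phase, 12.1 kcal/mol, is smaller than that of partner A, 20.0 kcal/mol. For the whole step the calculation puts a -32.3 kcal/mol reaction energy in enthalpy between the minima at the two ends of the path at ωB97M-V/def2-TZVP//B3LYP-D3(BJ)/def2-SVP in the gas phase. The climb itself goes on the board as a 22.3 kcal/mol barrier in enthalpy above the complex of the two partners at ωB97M-V/def2-TZVP//B3LYP-D3(BJ)/def2-SVP in the gas phase. The blind forecast of 16.0 kcal/mol for the barrier in enthalpy above the complex of the two partners at ωB97M-V/def2-TZVP//B3LYP-D3(BJ)/def2-SVP in the gas phase came out 6.3 kcal/mol too low.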